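`O=[C:7]=[C:3](F)F.CC[C:4]#[C:1]CC(C)C`

Notes to self on this ketene and alkyne. C3 carries two fluorines and is double-bonded to C7, and C7 carries the oxygen. On the alkyne, C4 carries an ethyl group and C1 carries an isobutyl group, so each alkyne carbon bears a carbon chain. The step as drawn: `O=[C:7]=[C:3](F)F.CC[C:4]#[C:1]CC(C)C>>CC[C:4]1=[C:1](CC(C)C)[C:3](F)(F)[C:7]1=O`. As drawn, from left to right, this step is a [2+2] cycloaddition of a ketene with an alkyne to a cyclobutenone.

Two bonds form, C3-C1 and C7-C4. Each alkyne carbon thus ends up bonded to one ketene carbon: C1 to the fluorine-bearing C3, C4 to the carbonyl carbon C7. The product as drawn holds a four-membered ring. C3-C7 drops to a single bond, and C4-C1 is drawn triple on the left and double on the right. The fluorines stay on C3, the oxygen stays on C7, the ethyl group stays on C4 and the isobutyl group stays on C1.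

Conventions for the numbers ahead: unless something else is named, barriers are counted from the complex of the two partners and given in electronic energy, in the gas phase, at B3LYP-D3(BJ)/def2-SVP. Also, bond orders are Wiberg bond orders in the IAO basis.

Now to follow the path from the reactant end. Where does the transition state lie? The transition state is reached at 16% of the stretch of the path in which the bonds change. The atoms to watch at that place are C3 and C1 on one side, C7 and C4 on the other. 16% into the stretch of the path in which the bonds change, the electronic energy at B3LYP-D3(BJ)/def2-SVP in the gas phase stands at 3.9 kcal/mol above the complex of the two partners; C3-C1 is 2.77 Å long (bond order 0.06), C7-C4 is 1.97 Å long (0.33).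

How high is the barrier? The calculation gives a 3.9 kcal/mol barrier in electronic energy above the complex of the two partners at B3LYP-D3(BJ)/def2-SVP in the gas phase. Beside it stands a 5.8 kcal/mol barrier in electronic energy above the complex of the two partners at ωB97M-V/def2-TZVP//B3LYP-D3(BJ)/def2-SVP in the gas phase.

Which of the two new bonds has come further at the transition state? C7-C4 is further along than C3-C1 at the transition state. And what position does the transition state take between the two ends? At the transition state the two forming bonds stand, on average, at 19% of their change in bond order; under 40% counts as early and over 60% as late, so it is early; the per cent of the stretch measures something else, the place on the way.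

Do the two new bonds change together or one after the other? Along the path C3-C1 lags behind C7-C4. The path runs in two stages through a single transition state, with no minimum between them. For the place of each bond on the way, C7-C4 reaches half of its change at 22% of the stretch of the path in which the bonds change, and C3-C1 reaches half of its change at 69% of that stretch.

The next place to look is C3-C1, with C7-C4 beside it. 99% into the stretch of the path in which the bonds change, the electronic energy at B3LYP-D3(BJ)/def2-SVP in the gas phase stands at 35.6 kcal/mol below the complex of the two partners; C3-C1 is 1.63 Å long (bond order 0.89), C7-C4 is 1.48 Å long (0.99).

The path goes on beyond the point at 99% of that stretch: the energy there is still 33.6 kcal/mol above the minimum at the product end of the path. The step as drawn comes out with a -69.2 kcal/mol reaction energy in electronic energy between the minima at the two ends of the path at B3LYP-D3(BJ)/def2-SVP in the gas phase.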